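Read the bonds off the drawing, `C[C:9]1=[C:4](c2ccc(C#N)cc2)[C@H:2]2CC[C@@H:3]1[C:8]2=[O:7]>>C[C:9]1=[CH:3]CC[CH:2]=[C:4]1c1ccc(C#N)cc1.[C-:8]#[O+:7]`: no bond has to form between atoms that were apart, and C2-C8 and C3-C8 have to break. The step drawn here, read from left to right, is a cheletropic loss of carbon monoxide from a cyclic ketone to a diene. The left side is one molecule, a bridged bicyclic ketone. Its main ring is a six-membered carbocycle with one double bond, and a carbonyl carbon spans that ring as a one-atom bridge. That carbon is C8, double-bonded to O7 and tied to the two bridgehead carbons, C2 and C3, each of which carries one hydrogen. C2 is bonded to C4 and C3 to C9, and C4 and C9 are the two ends of the ring double bond. C4 carries a phenyl ring with a cyano group para to the link, and C9 carries a methyl group. Two methylene groups complete the ring as a two-carbon bridge between C2 and C3. The right side is two molecules. One is carbon monoxide, made up of C8 and O7, and C8-O7, drawn double in the ketone, rises to a triple bond. The other is the diene, a six-membered carbocycle with two double bonds joined through one single bond. C2-C4 rises to a double bond, C9-C3 rises to a double bond, and C4-C9 drops to a single bond. Both levels are run on one set of geometries, from B3LYP-D3(BJ)/def2-SVP; each reaction energy is taken between the separate, relaxed molecules of the two sides; the energies are electronic, in the gas phase. For this step the calculation gives a reaction energy of 7.8 kcal/mol at M06-2X/def2-TZVP and of 9.8 kcal/mol at ωB97M-V/def2-TZVP: a shift of +2.0 kcal/mol. Within the class, over 454 counted steps, the shift has a median of +1.8 kcal/mol, eight of ten from +1.0 kcal/mol to +2.6 kcal/mol; this step is among those counted and lies inside that span. On a further step of the class, add 1.8 kcal/mol to its reaction energy at M06-2X/def2-TZVP to estimate the one at ωB97M-V/def2-TZVP, usually to within 0.8 kcal/mol (how far the span above reaches from its median); the margin is on the shift between the two levels alone, not on how accurate either level is. On this step: 7.8 kcal/mol plus 1.8 kcal/mol gives 9.6 kcal/mol, against 9.8 kcal/mol at ωB97M-V/def2-TZVP; 0.2 kcal/mol apart, inside the margin.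

How often such an estimate holds was counted on some computed cases of the class; for further cases it may hold less often.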